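The (methoxycarbonyl)methyl member: `COC(=O)C[N+:4](=[CH2:6])[O-:7].FC(F)(F)[C:2]#[CH:3]>>COC(=O)C[N:4]1[CH2:6][CH:3]=[C:2](C(F)(F)F)[O:7]1`. The ethyl member: `CC[N+:4](=[CH2:6])[O-:7].FC(F)(F)[C:2]#[CH:3]>>CC[N:4]1[CH2:6][CH:3]=[C:2](C(F)(F)F)[O:7]1`. The pair shown is made of two reactions of a single class: from left to right as drawn, a 1,3-dipolar cycloaddition of a nitrone to an alkyne each time.

The single change between the two reactions is the group on N4: a (methoxycarbonyl)methyl group in the (methoxycarbonyl)methyl member, an ethyl group in the ethyl member. On the left-hand side of each member stand two molecules. One is the nitrone, in which N4 carries a positive formal charge, a double bond to the methylene carbon C6 and a single bond to O7, which carries a negative formal charge. The other is the alkyne, with a triple bond between C3, which bears hydrogen, and C2, which bears the trifluoromethyl group. On the right-hand side of each member stands one neutral molecule, a ring of five atoms running N4, C6, C3, C2, O7 and back to N4. The right-hand side has two bonds that the left-hand side lacks: C6-C3 forms and O7-C2 forms. No connection between atoms is gone; C6-N4 drops to a single bond and C3-C2 drops to a double bond. The changed group sits directly on N4, an atom whose bonds change, on both sides of each reaction. A methylene carbon of the group is bonded to N4; the ester group of the (methoxycarbonyl)methyl member and the methyl end of the ethyl member are attached to that methylene.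

The structures of reactants and products were optimised once, at B3LYP-D3(BJ)/def2-SVP, and both levels use them; only the level changes; the reaction energies stay electronic and in the gas phase; two reaction energies within 1.0 kcal/mol of each other are too close to call; otherwise the more negative one is named as the lower; right-hand side less left-hand side, taken between the separate, relaxed molecules of the two sides: that is either member's reaction energy. At B3LYP-D3(BJ)/def2-SVP the (methoxycarbonyl)methyl member shows a reaction energy of -58.5 kcal/mol, the ethyl member one of -54.2 kcal/mol: the (methoxycarbonyl)methyl member is lower in reaction energy by 4.3 kcal/mol. The (methoxycarbonyl)methyl member's reaction energy at ωB97M-V/def2-TZVP amounts to -57.9 kcal/mol, the ethyl member's to -54.2 kcal/mol; the two differ by 3.7 kcal/mol, with the (methoxycarbonyl)methyl member the lower. Subtracting the (methoxycarbonyl)methyl member's reaction energy from the ethyl member's gives the energy of a formal exchange: the ethyl member's reaction forwards, the (methoxycarbonyl)methyl member's backwards. Putting ωB97M-V/def2-TZVP in place of B3LYP-D3(BJ)/def2-SVP shifts the (methoxycarbonyl)methyl member's reaction energy by +0.6 kcal/mol and the ethyl member's by 0.0 kcal/mol; that takes the difference from +4.3 kcal/mol to +3.7 kcal/mol: a change of 0.6 kcal/mol. Within the class (293 counted pairs from 297 reactions), a pair's difference changes by a median of 0.7 kcal/mol, against 0.9 kcal/mol for a reaction energy alone, both as sizes; in eight pairs out of ten the change is 1.9 kcal/mol or less; ranking is possible at B3LYP-D3(BJ)/def2-SVP for 188 pairs: at ωB97M-V/def2-TZVP the ranking comes out the same in 174, opposite in none, too close to call in 14; this pair is part of that count. Looking ahead to the next pair of this class, the difference at B3LYP-D3(BJ)/def2-SVP serves as the estimate at ωB97M-V/def2-TZVP, to within 1.9 kcal/mol eight times out of ten; in 174 of the 188 ranked pairs the lower member stays the same; one reaction energy alone shifts by 0.9 kcal/mol in the median, more than the 0.7 kcal/mol of a difference but short of double; the accuracy of either level is not what these counts test. This pair: a change of 0.6 kcal/mol in the difference, within the 1.9 kcal/mol that covers eight pairs in ten; and the (methoxycarbonyl)methyl member keeps the lower reaction energy from B3LYP-D3(BJ)/def2-SVP to ωB97M-V/def2-TZVP.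

How often such an estimate holds was counted on some computed cases of the class; for further cases it may hold less often.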